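`CC(=O)c1ccc([C:3]2=[C:1](Cl)[C:2](=[O:8])[C:7](=[O:5])[O:10]2)cc1>>CC(=O)c1ccc([C:3]([C:1](Cl)=[C:2]=[O:8])=[O:10])cc1.[C-:7]#[O+:5]`

`Cl[C:1]1=[C:3](C2CC2)[O:10][C:7](=[O:5])[C:2]1=[O:8]>>[O+:5]#[C-:7].Cl[C:1]([C:3](C1CC1)=[O:10])=[C:2]=[O:8]`

As drawn, from left to right, either reaction is a loss of carbon monoxide from a furan-2,3-dione to an alpha-oxoketene.

Same in the 4-acetylphenyl member and the cyclopropyl member: the ring, and what happens to it. Each reactant is a five-membered ring of four carbons and one oxygen. Going round with the labels: O10 is bonded to C3 and C7; C7 carries O5 as a carbonyl oxygen and is bonded to C2; C2 carries O8, also as a carbonyl oxygen, and is bonded to C1; C1 carries the chlorine and has a double bond to C3, which closes the ring at O10. So C2 and C7 are adjacent carbonyl carbons, and C7 with O10 makes a cyclic ester.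

Two bonds break, O10-C7 and C7-C2, and none forms as drawn. C7 leaves the ring with O5 on it, and what remains is an open chain. In that chain O10-C3 rises to a double bond, C1-C3 drops to a single bond and C2-C1 rises to a double bond; in the piece that leaves, C7-O5 rises to a triple bond. C1, C2 and O8 make up the ketene end, with the chlorine on C1.

The one change is the group on C3. The 4-acetylphenyl member has a benzene ring there, with an acetyl group para to the link; the cyclopropyl member has a three-membered carbon ring. C3 is an end of neither breaking bond, but it is directly bonded to O10, which is an end of O10-C7. Products in each member: carbon monoxide, from C7 and O5, and the alpha-oxoketene, which keeps the group on C3.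

Gaps of 1.0 kcal/mol or less are left uncalled; both kinds of energy rest on the geometries computed at B3LYP-D3(BJ)/def2-SVP, and the harmonic frequencies are computed there too; a barrier means, for both members, the height above the reactant at its lowest located minimum; every barrier below is computed at B3LYP-D3(BJ)/def2-SVP in the gas phase; a zero-point-corrected energy holds the electronic energy and the zero-point energy of the harmonic vibrations.

The barriers in electronic energy are 35.0 kcal/mol for the 4-acetylphenyl member and 30.9 kcal/mol for the cyclopropyl member; the cyclopropyl member's is the lower by 4.1 kcal/mol.

In the zero-point-corrected energy one finds a barrier of 32.0 kcal/mol for the 4-acetylphenyl member and of 28.1 kcal/mol for the cyclopropyl member, a gap of 3.9 kcal/mol with the cyclopropyl member as the lower.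

From electronic energy to the zero-point-corrected energy the 4-acetylphenyl member's barrier moves by -3.0 kcal/mol and the cyclopropyl member's by -2.8 kcal/mol; with its sign, as the cyclopropyl member's barrier less the 4-acetylphenyl member's, the gap reads -4.1 kcal/mol and then -3.9 kcal/mol: a move of 0.2 kcal/mol.

Across 345 counted pairs of 238 reactions in this class, the median size of a barrier's move is 2.8 kcal/mol, that of a gap's move 0.1 kcal/mol; 0.2 kcal/mol or less is the move of eight gaps in ten; counted over the 196 pairs whose gap is called in electronic energy: the same order in the zero-point-corrected energy in 191, the other order in none, too close to call in 5; this pair is among those counted.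

When a further pair of the class is taken up, the gap in the zero-point-corrected energy is usually found within 0.2 kcal/mol of the gap in electronic energy; the barriers themselves move at least twice as far: 2.8 kcal/mol in the median against 0.1 kcal/mol; what is counted is what the change of the kind of energy does to a pair's gap, not the error of the harmonic treatment.

Here the gap moves by 0.2 kcal/mol, which is within the allowance of 0.2 kcal/mol; the order of the two holds, with the cyclopropyl member the lower in electronic energy as in the zero-point-corrected energy.

How often such an estimate holds was counted on some computed cases of the class; for further cases it may hold less often.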